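`C[CH:8]=[C:6]=O.CC(C)[CH:5]=[O:7]`

Question: what does exchanging the methyl group on C8 for a fluorine do to the ring closure of a ketene with isobutyraldehyde?

In the methyl member the ketene is `C[CH:8]=[C:6]=O`, in the fluoro member it is `O=[C:6]=[CH:8]F`, and the partner in both is `CC(C)[CH:5]=[O:7]`. The group that varies sits directly on C8, an atom that gains a bond: C8-C5 forms, and C6-O7 forms as well. C8-C6 drops to a single bond, and C5-O7 drops to a single bond. The drawn product of the methyl member, `CC(C)[C@@H]1OC(=O)[C@H]1C`, has a four-membered ring, and the fluoro member closes the same ring in `CC(C)[C@@H]1OC(=O)[C@H]1F`.

From the structures the forecaster reasoned that O7 should attack C6 and that the height of the barrier should depend on how electrophilic C6 is. A fluorine on C8 was expected to pull electron density away from the ketene and to leave C6 readier to accept the oxygen lone pair. A methyl group was expected to do the opposite and to stabilize the starting ketene. The forecaster reasoned that a fluorine should stabilize the negative charge developing on the ketene fragment, and that a methyl group would not. The forecaster concluded that the fluoro member would have the lower barrier, and it guessed a size for the gap.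

Unless something else is named, an energy here is an electronic energy at ωB97M-V/def2-TZVP on geometries from B3LYP-D3(BJ)/def2-SVP in the gas phase, and a barrier is counted from the separated molecules. The blind forecast that the fluoro member would have the lower barrier holds: the barrier in electronic energy above the separated molecules at ωB97M-V/def2-TZVP//B3LYP-D3(BJ)/def2-SVP in the gas phase for the fluoro member, 11.3 kcal/mol, is lower than that for the methyl member, 22.5 kcal/mol. As for the size of the gap, the blind forecast of 3.0 kcal/mol for the gap by which the fluoro member would lie below the other, both barriers taken in electronic energy above the separated molecules at ωB97M-V/def2-TZVP//B3LYP-D3(BJ)/def2-SVP in the gas phase, came out 8.2 kcal/mol too small. In the calculation, the barrier in electronic energy above the separated molecules at ωB97M-V/def2-TZVP//B3LYP-D3(BJ)/def2-SVP in the gas phase of the methyl member lies 11.2 kcal/mol above that of the fluoro member. A second pair of barriers comes from the calculation as well: the barrier in electronic energy above the separated molecules at B3LYP-D3(BJ)/def2-SVP in the gas phase for the fluoro member, 8.0 kcal/mol, is lower than that for the methyl member, 18.9 kcal/mol.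

Now the transition states. The bond orders are of Wiberg's kind, in the IAO basis, at B3LYP-D3(BJ)/def2-SVP. The transition state is early in both members. The varied group stands on C8. The bond to ask about next is C8-C5. In the optimised structures, C8-C5 at the transition state of the methyl member, 2.40 Å, is shorter than that bond at the transition state of the fluoro member, 2.46 Å. For the same bond, the share of its change in bond order that C8-C5 has made at the transition state of the fluoro member, 23%, is smaller than that at the transition state of the methyl member, 30%. The other forming bond is C6-O7. Here the share of its change in bond order that C6-O7 has made at the transition state of the fluoro member, 37%, is smaller than that at the transition state of the methyl member, 47%. In distance, C6-O7 at the transition state of the fluoro member, 1.78 Å, is longer than that bond at the transition state of the methyl member, 1.71 Å.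

At the end of the step, the reaction energy in electronic energy between the separate, relaxed molecules of the two sides at ωB97M-V/def2-TZVP//B3LYP-D3(BJ)/def2-SVP in the gas phase for the methyl member, -35.5 kcal/mol, is higher than that for the fluoro member, -45.8 kcal/mol.

How does the C6-O7 distance at the transition state go with the barrier in this pair?

In this pair the lower barrier in electronic energy above the separated molecules at ωB97M-V/def2-TZVP//B3LYP-D3(BJ)/def2-SVP in the gas phase goes with the longer C6-O7 distance at the transition state.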